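`Fc1ccccc1[C@H:3]1[CH:4]=[CH:5][CH2:2][N:9]=[N:1]1`

I start with what hangs on the ring, since that is what I change when I make these compounds. C3 carries a fluorophenyl group and one hydrogen, with the fluorine on the aryl carbon next to the one attached to C3. That makes C3 a stereocentre. C2, at the other side of the nitrogens, is a plain methylene with no substituent. Between them runs a six-membered ring with two kinds of double bond: N1 and N9 are doubly bonded to each other, and C4 and C5 are doubly bonded to each other. N1 is attached to C3 and N9 is attached to C2, so each nitrogen has one carbon neighbour. C4 sits beside the aryl-bearing carbon, and C5 sits beside the methylene. Neither nitrogen carries a hydrogen, and nothing in the drawing bears a formal charge.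

The reaction as drawn is `Fc1ccccc1[C@H:3]1[CH:4]=[CH:5][CH2:2][N:9]=[N:1]1>>Fc1ccccc1/[CH:3]=[CH:4]/[CH:5]=[CH2:2].[N:9]#[N:1]`.

Reading from left to right, two bonds break in the same step, C3-N1 and C2-N9, and the two nitrogens leave as a nitrogen molecule, with N9-N1 now a triple bond. What stays behind is an open chain of four carbons. C3-C4 rises to a double bond, C5-C2 rises to a double bond, and C4-C5 drops to a single bond. The product is a diene with the aryl group on one end and a methylene end on the other, and its C3-C4 double bond is drawn trans. The stereocentre at C3 is lost, as C3 is now a double-bond carbon. No hydrogen moves: C3, C4 and C5 each keep one, C2 keeps two, and the fluorophenyl ring comes through untouched.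

How high is the barrier to this loss of nitrogen?

No structure was relaxed in a solvent: each number there rests on single points at the gas-phase geometries and is set against the gas phase; energies are electronic, at B3LYP-D3(BJ)/def2-SVP, the barrier counted from the minimum at the reactant end of the path; 0.5 kcal/mol or less counts as about the same.

For this ring opening, the calculation gives a barrier of 6.0 kcal/mol in the gas phase.

In the conductor-like model acetonitrile raises the barrier by 1.0 kcal/mol and toluene raises it by 0.6 kcal/mol.

In SMD acetonitrile raises the barrier by 1.6 kcal/mol and toluene raises it by 1.0 kcal/mol.

The two continuum models part most for acetonitrile: SMD gives a barrier 0.6 kcal/mol higher than the conductor-like model.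

By charge is meant the IAO charge.

The labelled atoms are the two ring nitrogens N1 and N9 and the four ring carbons C2, C3, C4 and C5: C3-N1 and C2-N9 break, C3-C4 and C5-C2 rise to double bonds, C4-C5 drops to a single bond, and N9-N1 goes from double to triple.

The labelled atoms bear about as much charge, whatever its sign, at the transition state as at the reactant end of the path.

Of every 100 steps computed alike whose labelled atoms bear about as much charge, signs aside, at the transition state, acetonitrile in the conductor-like model lowers the barrier in 51, leaves it about the same in 33 and raises it in 16: this step is one of the 16 with the higher barrier; in SMD acetonitrile raises this step's barrier.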